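`C[C:5](=[O:8])/[C:9](C(F)(F)F)=[C:1](/C)[CH3:3]`

What can the drawing alone vouch for? C5 carries the carbonyl oxygen O8 and a methyl group. C9, next to it, carries a trifluoromethyl group. C1, double-bonded to C9, carries two methyl groups, and the carbon of one of them is C3. The step as drawn is `C[C:5](=[O:8])/[C:9](C(F)(F)F)=[C:1](/C)[CH3:3]>>C/[C:5]([OH:8])=[C:9](\C(F)(F)F)[C:1](C)=[CH2:3]`.

As drawn, from left to right, this step is a [1,5] sigmatropic shift of hydrogen from a methyl group, cis to the carbonyl group, to the oxygen of an enone or enal, giving a dienol.

What has to change? The H3-C3 bond breaks and the H3-O8 bond forms. C3-C1 and C9-C5 each rise to a double bond, while C1-C9 and C5-O8 each drop to a single bond.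

What might that cost? The forecaster reasoned that the carbon-hydrogen bond would be largely broken ahead of any repayment from the oxygen-hydrogen bond. It reasoned that the atoms of the cycle would have to come near coplanarity. It thought the twist of the enone would leave less conjugation to forfeit on the way up. The forecaster judged the barrier from these costs.

The end of the path was weighed separately. The forecaster judged that trading the carbonyl group for an enol would cost energy. It argued that the carbon-oxygen double bond would be worth more than the carbon-carbon double bond gained. It expected the extended conjugation of the diene with the hydroxyl group to repay part of this. It expected the trifluoromethyl group to stabilise the enol form somewhat. The forecaster concluded that the step would run uphill.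

A barrier means nothing until its terms are fixed: energies are given in electronic energy at ωB97M-V/def2-TZVP//B3LYP-D3(BJ)/def2-SVP in the gas phase and a barrier is counted from the reactant at its lowest located minimum, unless something else is named. For this saddle point the calculation finds a barrier that comes to 26.1 kcal/mol above the reactant at its lowest located minimum, in electronic energy at ωB97M-V/def2-TZVP//B3LYP-D3(BJ)/def2-SVP in the gas phase. The blind forecast of 36.0 kcal/mol for the barrier in electronic energy above the reactant at its lowest located minimum at ωB97M-V/def2-TZVP//B3LYP-D3(BJ)/def2-SVP in the gas phase lies 9.9 kcal/mol over the calculated value.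

Is that bare figure the one to keep? The vibrations have a claim on it, and the next entry is a barrier that comes to 23.6 kcal/mol above the reactant at its lowest located minimum, in electronic energy with zero-point energy at ωB97M-V/def2-TZVP//B3LYP-D3(BJ)/def2-SVP in the gas phase. Thermal terms bring a barrier that comes to 22.8 kcal/mol above the reactant at its lowest located minimum, in enthalpy at ωB97M-V/def2-TZVP//B3LYP-D3(BJ)/def2-SVP in the gas phase. The entropy term then enters, with a barrier that comes to 25.0 kcal/mol above the reactant at its lowest located minimum, in free energy (harmonic, 1 atm) at ωB97M-V/def2-TZVP//B3LYP-D3(BJ)/def2-SVP in the gas phase. How much hangs on the soft vibrations? Their separate treatment yields a barrier that comes to 24.5 kcal/mol above the reactant at its lowest located minimum, in free energy (low modes after Grimme, 1 atm) at ωB97M-V/def2-TZVP//B3LYP-D3(BJ)/def2-SVP in the gas phase.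

The standard state of a free energy for dissolved species is the agreed reference concentration at which each species is counted. Does that reference matter for one molecule going to one molecule? The calculation has a barrier that comes to 25.0 kcal/mol above the reactant at its lowest located minimum, in free energy (harmonic, 1 M) at ωB97M-V/def2-TZVP//B3LYP-D3(BJ)/def2-SVP in the gas phase. Beside it stands a barrier that comes to 24.5 kcal/mol above the reactant at its lowest located minimum, in free energy (low modes after Grimme, 1 M) at ωB97M-V/def2-TZVP//B3LYP-D3(BJ)/def2-SVP in the gas phase.

How far can the method itself be trusted to leave the number alone? On the same geometries, the barrier in electronic energy above the reactant at its lowest located minimum in the gas phase, always with the saddle point and the minima on both sides as optimised at B3LYP-D3(BJ)/def2-SVP, comes to 22.6 kcal/mol at B3LYP-D3(BJ)/def2-SVP, 24.3 kcal/mol at B3LYP-D3(BJ)/def2-TZVP, 26.0 kcal/mol at M06-2X/6-311+G(d,p), 22.0 kcal/mol at PBE0-D3(BJ)/def2-TZVP and 26.1 kcal/mol at ωB97M-V/def2-TZVP. Each change can be taken singly. In electronic energy in the gas phase, the change from B3LYP-D3(BJ)/def2-SVP to B3LYP-D3(BJ)/def2-TZVP//B3LYP-D3(BJ)/def2-SVP raises the barrier, counted from the reactant at its lowest located minimum, by 1.7 kcal/mol. In electronic energy in the gas phase, the change from B3LYP-D3(BJ)/def2-SVP to M06-2X/6-311+G(d,p)//B3LYP-D3(BJ)/def2-SVP raises the barrier, counted from the reactant at its lowest located minimum, by 3.4 kcal/mol. In electronic energy in the gas phase, the change from B3LYP-D3(BJ)/def2-SVP to PBE0-D3(BJ)/def2-TZVP//B3LYP-D3(BJ)/def2-SVP moves the barrier, counted from the reactant at its lowest located minimum, by 0.6 kcal/mol: the two values count as about the same.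

And the medium? At B3LYP-D3(BJ)/def2-SVP, in electronic energy, a conductor-like polarizable continuum model of acetonitrile in place of the gas phase raises the barrier, counted from the reactant at its lowest located minimum, by 1.2 kcal/mol. At B3LYP-D3(BJ)/def2-SVP, in electronic energy, the SMD (solvation model based on density) continuum model of acetonitrile in place of the gas phase raises the barrier, counted from the reactant at its lowest located minimum, by 1.2 kcal/mol. At B3LYP-D3(BJ)/def2-SVP, in electronic energy, a conductor-like polarizable continuum model of toluene in place of the gas phase moves the barrier, counted from the reactant at its lowest located minimum, by 0.6 kcal/mol: the two values count as about the same. At B3LYP-D3(BJ)/def2-SVP, in electronic energy, the SMD (solvation model based on density) continuum model of toluene in place of the gas phase moves the barrier, counted from the reactant at its lowest located minimum, by 0.7 kcal/mol: the two values count as about the same.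

Where does the step lead? The path shows a reaction energy that comes to 6.6 kcal/mol between the minima at the two ends of the path, in electronic energy at B3LYP-D3(BJ)/def2-SVP in the gas phase. It also shows a reaction energy that comes to 6.0 kcal/mol between the minima at the two ends of the path, in electronic energy at ωB97M-V/def2-TZVP//B3LYP-D3(BJ)/def2-SVP in the gas phase. The step has a reaction energy that comes to 6.0 kcal/mol between the reactant and the product, each at its lowest located minimum, in electronic energy at ωB97M-V/def2-TZVP//B3LYP-D3(BJ)/def2-SVP in the gas phase. The blind forecast of 8.0 kcal/mol for the reaction energy in electronic energy between the reactant and the product, each at its lowest located minimum at ωB97M-V/def2-TZVP//B3LYP-D3(BJ)/def2-SVP in the gas phase lies 2.0 kcal/mol over the calculated value and counts as a hit.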